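Looking at `CC[C@H:4]([SiH3:7])[C:9](C)=[O:1]>>CC/[CH:4]=[C:9](\C)[O:1][SiH3:7]`, the forecaster pictured silicon partly bound to both C4 and O1 on its way across. The step drawn here, read from left to right, is a 1,3-shift of a silyl group from carbon to oxygen.

What can you read off the drawing for yourself? On the left, Si7 is bonded to C4, which also carries an ethyl group and one hydrogen, and C4 is joined to C9, which bears a methyl group and the carbonyl oxygen O1. On the right, Si7 is bonded to O1, and C4 and C9 are joined by a double bond. So Si7-C4 breaks and Si7-O1 forms. In the same step C4-C9 rises to a double bond and C9-O1 drops to a single bond.

What would somebody with no computer make of that? The forecaster reasoned that silicon would tolerate a bridging arrangement much better than carbon would. The forecaster thought that this tolerance should ease the barrier. The cost of the bridged geometry and of breaking a strong silicon-carbon bond was expected to push the other way. From that balance the forecaster guessed a figure for the barrier.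

And the geometry? The forecaster expected the breaking bond to be stretched beyond its normal length. It expected the forming bond to stand longer than a normal one by a similar margin. The forecaster reasoned that the stronger silicon-oxygen bond might pull the transition state toward the reactant side. The forecaster argued that the cyclic switching of bonds should keep the geometry near the middle. It concluded that the transition state would be best called central.

Now to the calculation, one item at a time. Take the bond that has to break. The optimised structures have an Si7-C4 distance of 1.91 Å at the reactant end of the path and an Si7-C4 distance of 2.24 Å at the transition state. The forecast of 2.35 Å for Si7-C4 was 0.11 Å too long, which counts as a hit.

What of the bond that has to form? Here you find an Si7-O1 distance of 1.92 Å and an Si7-O1 distance of 1.68 Å at the product end of the path. The blind forecast of 1.95 Å for Si7-O1 at the transition state was 0.03 Å too long, which counts as a hit.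

One definition comes next: by bond order is meant the Wiberg bond order in the IAO basis, by charge the IAO charge. How far have the bonds to silicon come at the saddle point? The two carry a bond order of 0.45 for Si7-O1 at the transition state and a bond order of 0.41 for Si7-C4. Along the chain of C4, C9 and O1 you read a bond order of 1.35 for C4-C9 and a bond order of 1.36 for C9-O1. Si7-O1 stands at 55% of its change in bond order, and Si7-C4 stands at 54% of its change in bond order. On average the two forming and breaking bonds stand at 55% of their change in bond order, and the calculation reports a synchronicity of 0.99 at the transition state. The blind forecast that the transition state would be central holds: the transition state is central.

What do the atoms themselves carry? For silicon, set Si7 with a charge of 0.61 e at the reactant end of the path beside Si7 with a charge of 0.75 e at the transition state. Do the same for oxygen: O1 with a charge of -0.40 e at the reactant end of the path beside O1 with a charge of -0.50 e at the transition state. And for the carbon that silicon leaves, you have C4 with a charge of -0.41 e at the reactant end of the path beside C4 with a charge of -0.36 e at the transition state.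

What remains is the energy. What follows is electronic energy at B3LYP-D3(BJ)/def2-SVP in the gas phase wherever nothing else is named, with each barrier counted from the minimum at the reactant end of the path. From end to end the step shows a reaction energy of -8.4 kcal/mol in electronic energy between the minima at the two ends of the path at B3LYP-D3(BJ)/def2-SVP in the gas phase. The path runs in one stage. Between those two ends stands the saddle point, with a barrier in electronic energy above the minimum at the reactant end of the path at B3LYP-D3(BJ)/def2-SVP in the gas phase that comes to 28.0 kcal/mol. The blind forecast of 32.0 kcal/mol for the barrier in electronic energy above the minimum at the reactant end of the path at B3LYP-D3(BJ)/def2-SVP in the gas phase was 4.0 kcal/mol too high.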